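The cyclopentyl member: `CC[C@@:8]1(C2CCCC2)[CH2:6][C:7](=O)[O:3]1>>CC[C:8](C1CCCC1)=[CH2:6].O=[C:7]=[O:3]`

The 4-chlorophenyl member: `CC[C@@:8]1(c2ccc(Cl)cc2)[CH2:6][C:7](=O)[O:3]1>>CC[C:8](c1ccc(Cl)cc1)=[CH2:6].O=[C:7]=[O:3]`

Taken from left to right as drawn, each of the two reactions is a loss of carbon dioxide from a beta-lactone ([2+2] cycloreversion to an alkene).

Same in both: the left-hand side is one molecule, a lactone with a four-membered ring, and the right-hand side is two molecules, an alkene and carbon dioxide. Going round the ring on the left: C8, C6, C7, O3. On the left, C7 also carries the carbonyl oxygen, and C8 carries an ethyl group plus the group that varies.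

The bond changes are the same for both members. C6-C7 breaks and C8-O3 breaks, so the ring is gone on the right. C6-C8 rises to a double bond, the alkene bond, with C6 as its methylene end. O3-C7 rises to a double bond as well, and C7 with its two oxygens is the carbon dioxide.

The one thing changed between the members is the group on C8: a cyclopentyl ring in the cyclopentyl member, a chlorine-bearing phenyl ring in the 4-chlorophenyl member. On each side this group sits directly on C8, an atom whose bonds change: on the left at the ring carbon bound to O3, on the right at the alkene carbon. The chlorine stands further off, on the phenyl carbon opposite the one bound to C8.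

A reaction energy is, for both members, the difference between the separate, relaxed molecules of the two sides, left-hand side subtracted from right-hand side; the four reaction energies are electronic energies, computed for the gas phase; two reaction energies within 1.0 kcal/mol of each other are too close to call; otherwise the more negative one is named as the lower; at neither level is a structure relaxed again: reactants and products stand as optimised at B3LYP-D3(BJ)/def2-SVP.

The cyclopentyl member's reaction energy at B3LYP-D3(BJ)/def2-SVP amounts to -4.5 kcal/mol, the 4-chlorophenyl member's to -7.5 kcal/mol; the difference comes to 3.0 kcal/mol, and the lower value belongs to the 4-chlorophenyl member.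

At B3LYP-D3(BJ)/def2-TZVP the cyclopentyl member shows a reaction energy of -10.5 kcal/mol, the 4-chlorophenyl member one of -13.5 kcal/mol: a difference of 3.0 kcal/mol, and the 4-chlorophenyl member lies lower.

The difference, the 4-chlorophenyl member's reaction energy less the cyclopentyl member's, is what a formal exchange would cost or give: the 4-chlorophenyl member's reaction forwards together with the cyclopentyl member's backwards.

The cyclopentyl member's reaction energy shifts by -6.0 kcal/mol between B3LYP-D3(BJ)/def2-SVP and B3LYP-D3(BJ)/def2-TZVP; the 4-chlorophenyl member's shifts by -6.0 kcal/mol: the difference stays at -3.0 kcal/mol, the same to the tenth.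

Within the class (196 counted pairs from 106 reactions), the median sizes are 5.7 kcal/mol for the shift of a reaction energy and 0.3 kcal/mol for the change of a difference; in eight pairs out of ten the change stays at 0.6 kcal/mol or less; 140 pairs can be ranked at B3LYP-D3(BJ)/def2-SVP, and at B3LYP-D3(BJ)/def2-TZVP the ranking is unchanged in 133, reversed in none and lost, as too close, in 7; this pair is one of the pairs counted for the class.

Given a further pair from this class, the difference at B3LYP-D3(BJ)/def2-SVP is kept as the estimate at B3LYP-D3(BJ)/def2-TZVP, with 0.6 kcal/mol either way covering eight cases out of ten; the ranking is kept in 133 of 140 ranked pairs; one reaction energy alone shifts by 5.7 kcal/mol in the median, at least double the 0.3 kcal/mol of a difference; the counts compare one setting with the other and give no verdict on either level.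

In this pair the difference is the same to the tenth at both settings, within the rule's 0.6 kcal/mol; at B3LYP-D3(BJ)/def2-SVP as at B3LYP-D3(BJ)/def2-TZVP, the lower reaction energy belongs to the 4-chlorophenyl member.

How often such an estimate holds was counted on some computed cases of the class; for further cases it may hold less often.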